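Question: for the rearrangement `CC(=O)OC[C:8]([S:5][CH2:6][CH:3]=[CH2:7])=[CH2:2]>>CC(=O)OC[C:8](=[S:5])[CH2:2][CH2:7][CH:3]=[CH2:6]`, how high is the barrier, how long are the two changing sigma bonds at the saddle point, and where on the path does the saddle point lie?

The forecaster could see the two drawn structures, the list of bonds that change, and the chair ring of six reacting atoms; it could see nothing that the calculation produced. The reactant `[CH2:7]=[CH:3][CH2:6][S:5][C:8](=[CH2:2])COC(C)=O` has sulfur S5 bonded on one side to the vinyl carbon C8 and on the other to the allyl methylene C6. C8 also carries the acetoxymethyl group and is doubly bonded to the methylene C2. On the allyl side C6 is joined to C3, and C3 is doubly bonded to the terminal methylene C7. In the product `[CH2:6]=[CH:3][CH2:7][CH2:2][C:8](=[S:5])COC(C)=O` the C2-C7 bond forms and the S5-C6 bond breaks. C8-S5 rises to a double bond and C6-C3 rises to a double bond. C2-C8 drops to a single bond and C3-C7 drops to a single bond. The atoms C2, C8, S5, C6, C3 and C7 make up the ring at the transition state.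

From these structures the forecaster reasoned that the acetoxymethyl group would change little, since it is a saturated tether. The forecaster judged that the unsubstituted allyl part should give no push toward a dissociative or an associative course. The forecaster thought that the carbon-sulfur bond would be cheap to break, so the barrier should sit below that of the oxygen analogue. The forecaster argued that the new thiocarbonyl would be a weakly stabilised pi bond, so the step should release only a little energy and the saddle point should lie near the middle of the path. For the geometry it expected an open chair, with the breaking bond stretched beyond its normal length and the forming bond still long, and bond making and bond breaking should be roughly balanced.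

Now to the calculation, beginning with geometry. On the breaking side, the optimised reactant has an S5-C6 distance of 1.86 Å at the reactant end of the path, and the saddle point has an S5-C6 distance of 2.38 Å at the transition state. The forecast of 2.45 Å for S5-C6 is 0.07 Å longer than the calculated value and counts as a hit. On the forming side, the saddle point shows a C2-C7 distance of 2.15 Å, and the bond ends as a C2-C7 distance of 1.55 Å at the product end of the path. For this second distance, the blind forecast of 2.30 Å for C2-C7 at the transition state is 0.15 Å longer than the calculated value and counts as a hit.

The next question is how far the bonds have come. A word on definitions: charges are IAO charges and bond orders are Wiberg bond orders in the IAO basis. The two sigma bonds carry a bond order of 0.41 for C2-C7 at the transition state and a bond order of 0.44 for S5-C6. Around the rest of the ring the calculation finds a bond order of 1.37 for C8-S5, a bond order of 1.46 for C6-C3 and a bond order of 1.48 for C2-C8, and the remaining bond has a bond order of 1.45 for C3-C7. In terms of progress, C2-C7 stands at 42% of its change in bond order, and S5-C6 stands at 53% of its change in bond order. The two forming and breaking bonds have made 48% of their change in bond order on average. As to the course, the path runs in one stage. Concerning the position of the saddle point, the blind forecast that the transition state would be central holds: the saddle point is central.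

Last come the energies, and for them the level is B3LYP-D3(BJ)/def2-SVP in the gas phase and the energies are given in enthalpy, unless something else is named; a barrier is counted from the minimum at the reactant end of the path. Across the whole step the computed balance is a reaction energy of -3.9 kcal/mol in enthalpy between the minima at the two ends of the path at B3LYP-D3(BJ)/def2-SVP in the gas phase. The climb to the chair saddle point comes out as a 17.4 kcal/mol barrier in enthalpy above the minimum at the reactant end of the path at B3LYP-D3(BJ)/def2-SVP in the gas phase. The blind forecast of 25.0 kcal/mol for the barrier in enthalpy above the minimum at the reactant end of the path at B3LYP-D3(BJ)/def2-SVP in the gas phase lies 7.6 kcal/mol over the calculated value.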